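Reacting atoms first, in `C=C1N(C)[C@@:3]2(C)[CH-:5][N@@H+:6]12>>C=C1N(C)[C:3](C)=[CH:5][NH:6]1`: C3 carries a methyl group and a methyl-bearing nitrogen, C5 carries one hydrogen and the formal negative charge, and N6 carries one hydrogen and the formal positive charge. What changes in this step is this: a carbon-nitrogen bond breaks and a carbon-carbon single bond becomes a double bond; the class of this step holds steps that start from one molecule, taken from a public data set and computed anew, that share one pattern of such changes with it. For the class it counts which bonds change and which of them share an atom, nothing else in the molecule; no member has more than 10 non-hydrogen atoms. The reactant is one neutral molecule with two rings fused along N6-C3. One ring has three members: C3, C5 and N6. The other has four: C3, the methyl-bearing nitrogen, the ring carbon that carries the exocyclic methylene group, and N6. N6 has four bonds, to C3, C5, that ring carbon and its hydrogen. C3 also has four bonds, and no hydrogen. C5 has three bonds, to C3, N6 and its hydrogen. N6-C3 breaks, and the edge shared by the two rings is lost. C3-C5 rises to a double bond. The product has one five-membered ring holding that double bond, with C3 bearing its methyl group, C5 bearing its hydrogen, N6 a neutral nitrogen bearing its hydrogen, and both formal charges gone. B3LYP-D3(BJ)/def2-SVP, gas phase, for energies, geometries and harmonic frequencies alike; in this class one molecule passes through the saddle point, and both barriers count from the minimum at the reactant end of the path. At absolute zero the vibrations still hold energy, the zero-point energy; its change up to the saddle point corrects the electronic barrier. This step's barrier goes from 8.5 kcal/mol in electronic energy to 7.1 kcal/mol with zero-point energy: by -1.4 kcal/mol. Four in five of 74 counted steps of the class show a correction from -1.4 kcal/mol to -0.7 kcal/mol, median -1.1 kcal/mol; this step's correction lies at the lower end of that range. With only the electronic barrier of a further step in hand: take off 1.1 kcal/mol, keep 0.4 kcal/mol as margin; at least four of five counted steps lay inside. For this step the median correction gives 7.4 kcal/mol, the computed barrier 7.1 kcal/mol: a gap of 0.3 kcal/mol, inside the margin.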